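What exactly does the drawing hold? The step as drawn is `F/[C:7](=[CH:4]\COC[CH:5]=[CH2:8])[CH:2]=[CH2:3]>>F[C:7]1=[CH:2][CH2:3][CH2:8][C@@H:5]2COC[C@H:4]21`. A fluorine sits on C7, an inner carbon of the chain C4, C7, C2, C3. C4 carries a methylene, then an oxygen, then a second methylene that reaches C5, and C5 and C8 make up a terminal vinyl group. What must change? C4-C5 and C3-C8 are the two new bonds. C7-C2 rises to a double bond, while C4-C7, C2-C3 and C5-C8 each drop to a single bond. The product carries a six-membered ring of carbons fused to a five-membered ring that holds the oxygen.

The step drawn here, read from left to right, is an intramolecular Diels-Alder reaction.

What could be said with no computer at hand? The forecaster judged neither partner to be electronically activated. It expected the tether to ease the climb by preorganizing the ends. It also expected a penalty from the short three-atom linker. For the overall balance, the forecaster expected the exchange of two pi bonds for two sigma bonds to release energy. It expected the new ether ring and the lost diene conjugation to pay back part of that. It thought the vinylic fluorine would add or remove little.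

Any number needs its terms fixed, and here they are: energies are given in electronic energy at ωB97M-V/def2-TZVP//B3LYP-D3(BJ)/def2-SVP in the gas phase and a barrier is counted from the reactant at its lowest located minimum, unless something else is named. Counted that way, the calculation gives a barrier that comes to 28.5 kcal/mol in electronic energy above the reactant at its lowest located minimum at ωB97M-V/def2-TZVP//B3LYP-D3(BJ)/def2-SVP in the gas phase. On the height of the climb, the blind forecast of 26.0 kcal/mol for the barrier in electronic energy above the reactant at its lowest located minimum at ωB97M-V/def2-TZVP//B3LYP-D3(BJ)/def2-SVP in the gas phase came out 2.5 kcal/mol too low.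

But which kind of energy is meant? With the vibrational ground state included, the saddle point stands at a barrier that comes to 28.8 kcal/mol in electronic energy with zero-point energy above the reactant at its lowest located minimum at ωB97M-V/def2-TZVP//B3LYP-D3(BJ)/def2-SVP in the gas phase. The next kind of energy brings a barrier that comes to 27.6 kcal/mol in enthalpy above the reactant at its lowest located minimum at ωB97M-V/def2-TZVP//B3LYP-D3(BJ)/def2-SVP in the gas phase.

The free energy of activation is the free-energy difference between the saddle point and the reactant minimum, at a chosen temperature and standard state.

With every mode treated as harmonic, the calculation arrives at a barrier that comes to 31.4 kcal/mol in free energy (harmonic, 1 atm) above the reactant at its lowest located minimum at ωB97M-V/def2-TZVP//B3LYP-D3(BJ)/def2-SVP in the gas phase. Treating the low modes apart yields a barrier that comes to 30.5 kcal/mol in free energy (low modes after Grimme, 1 atm) above the reactant at its lowest located minimum at ωB97M-V/def2-TZVP//B3LYP-D3(BJ)/def2-SVP in the gas phase.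

And how much hangs on the method, with the structures held fixed? On the geometries optimised at B3LYP-D3(BJ)/def2-SVP, the saddle point's and those of the minima on both sides, the barrier in electronic energy above the reactant at its lowest located minimum in the gas phase comes to 24.3 kcal/mol at B3LYP-D3(BJ)/def2-SVP, 26.0 kcal/mol at B3LYP-D3(BJ)/def2-TZVP, 28.0 kcal/mol at M06-2X/def2-TZVP, 27.2 kcal/mol at ωB97X-D/def2-SVP and 28.5 kcal/mol at ωB97M-V/def2-TZVP.

Does a surrounding medium move the saddle point? Going from the gas phase to the SMD (solvation model based on density) continuum model of toluene at B3LYP-D3(BJ)/def2-SVP, in electronic energy, moves the barrier, counted from the reactant at its lowest located minimum, by 0.4 kcal/mol: the two values count as about the same, and going from the gas phase to the SMD (solvation model based on density) continuum model of acetonitrile at B3LYP-D3(BJ)/def2-SVP, in electronic energy, moves the barrier, counted from the reactant at its lowest located minimum, by 0.8 kcal/mol: the two values count as about the same.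

Where does the step lead? The path shows a -41.1 kcal/mol reaction energy in electronic energy between the minima at the two ends of the path at ωB97M-V/def2-TZVP//B3LYP-D3(BJ)/def2-SVP in the gas phase. The calculation reports a -36.1 kcal/mol reaction energy in electronic energy between the reactant and the product, each at its lowest located minimum at ωB97M-V/def2-TZVP//B3LYP-D3(BJ)/def2-SVP in the gas phase. The blind forecast of -38.0 kcal/mol for the reaction energy in electronic energy between the reactant and the product, each at its lowest located minimum at ωB97M-V/def2-TZVP//B3LYP-D3(BJ)/def2-SVP in the gas phase came out 1.9 kcal/mol too low, which counts as a hit.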